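At the reactant end stand two separate molecules, and a sceptic starts from what the drawing alone can vouch for. The reaction as drawn is `C[N+:7]#[C-:6].Cl[c:2]1[n:4][n:5][c:8](Cl)[n:11][n:9]1>>C[N:7]=[C:6]1[C@:2]2(Cl)[N:4]=[N:5][C@@:8]1(Cl)[N:11]=[N:9]2`. As drawn, from left to right, this step is a [4+1] cycloaddition of an isocyanide to a 1,2,4,5-tetrazine.

Read the left side atom by atom. The first molecule is a chain of three heavy atoms: a methyl carbon on N7, and N7 joined by a triple bond to C6. N7 carries the formal positive charge, C6 the formal negative one. The second molecule is a six-membered ring, running C2, N4, N5, C8, N11, N9, with a chlorine on C2 and a chlorine on C8. C2 and C8 have no direct bond between them; the nitrogen pairs N4, N5 and N9, N11 link them on either side.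

Now the right side. Two bonds form, C6-C2 and C6-C8, and both end on the same carbon, so this single atom bridges the ring. C2 and C8 each keep their chlorine and now have four neighbours. N4-N5 and N9-N11 are drawn as double bonds, and C6-N7 is drawn as a double bond as well. The drawing tells nothing of how this happens, and it carries no energy.

For the numbers that come, energies are given in electronic energy at B3LYP-D3(BJ)/def2-SVP in the gas phase, unless something else is named, and a barrier is counted from the complex of the two partners. Likewise, the bond orders are of Wiberg's kind, in the IAO basis.

Look at the distances from C6 to C2 and to C8. How far apart do these atoms stand on the climb? At 25% of the stretch of the path in which the bonds change the electronic energy at B3LYP-D3(BJ)/def2-SVP in the gas phase is 12.8 kcal/mol above the complex of the two partners, with C6-C2 at 2.30 Å (bond order 0.16), C6-C8 at 2.30 Å (0.16).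

C2 and C8 are drawn alike, each with its chlorine. Does C6-C2 close ahead of C6-C8, or do the two bonds keep pace? Along the path C6-C8 and C6-C2 change together. The path has a single stage.

Next, the saddle point between C6 and the ring. Where on the path does the transition state lie? The transition state comes at 41% of the stretch of the path in which the bonds change. And how far have C6-C2 and C6-C8 come by then? The two forming bonds have made 45% of their change in bond order at the transition state, on average: by that measure (under 40% early, over 60% late) it is central; where it lies on the way, in per cent of the stretch, is another measure. How high does that point stand? The calculation gives a 17.7 kcal/mol barrier in electronic energy above the complex of the two partners at B3LYP-D3(BJ)/def2-SVP in the gas phase. Beside it stands a 19.8 kcal/mol barrier in electronic energy above the complex of the two partners at ωB97M-V/def2-TZVP//B3LYP-D3(BJ)/def2-SVP in the gas phase.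

Past the saddle point, C6 is still the atom to watch. What has become of C6-C2 and C6-C8 further along? At 74% of the stretch of the path in which the bonds change the electronic energy at B3LYP-D3(BJ)/def2-SVP in the gas phase is 10.4 kcal/mol above the complex of the two partners, with C6-C2 at 1.65 Å (bond order 0.73), C6-C8 at 1.66 Å (0.72). At 74% of that stretch the path is not yet at its end: the energy there lies 8.0 kcal/mol above the minimum at the product end of the path. The step comes with a reaction energy in electronic energy between the minima at the two ends of the path at B3LYP-D3(BJ)/def2-SVP in the gas phase that comes to 2.4 kcal/mol.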